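Question: for the rearrangement `CO/[CH:8]=[CH:5]\[CH2:3][O:9][CH:1]=[CH2:4]>>CO[C@@H:8]([CH2:4][CH:1]=[O:9])[CH:5]=[CH2:3]`, which bonds change, and how high is the barrier at each level of theory applied to it?

Answer. One bond has to be made and one has to be cut. C4-C8 forms, joining the methylene end of the vinyl ether to the carbon that bears the methoxy group. O9-C3 breaks, which frees the allylic carbon from the ether oxygen. The four remaining bonds of the reacting chain change their order as drawn. C1-O9 rises to a double bond and gives the aldehyde of the product. C3-C5 rises to a double bond and gives the terminal vinyl group. C4-C1 drops to a single bond, and C5-C8 drops to a single bond. The reactant `[CH2:4]=[CH:1][O:9][CH2:3]/[CH:5]=[CH:8]\OC` is an open chain, and the product `[CH2:3]=[CH:5][C@H:8]([CH2:4][CH:1]=[O:9])OC` is an open chain as well, now with a stereocentre at C8. At the saddle point the reacting atoms C1, C4, C8, C5, C3 and O9 form a ring of six atoms, and its shape is a chair.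

The saddle point and the minima on both sides were optimised at B3LYP-D3(BJ)/def2-SVP in the gas phase; every other level is a single point on those structures. As to the convention, what follows is electronic energy at B3LYP-D3(BJ)/def2-SVP in the gas phase wherever nothing else is named, with each barrier counted from the reactant at its lowest located minimum.

How high is the climb at the geometry's own level, and where does the product lie? The calculation finds a 26.1 kcal/mol barrier in electronic energy above the reactant at its lowest located minimum at B3LYP-D3(BJ)/def2-SVP in the gas phase. The product side comes with a reaction energy of -13.0 kcal/mol in electronic energy between the separate, relaxed molecules of the two sides at B3LYP-D3(BJ)/def2-SVP in the gas phase.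

What does the same saddle point give with the dispersion term left out? The answer is a 30.1 kcal/mol barrier in electronic energy above the reactant at its lowest located minimum at B3LYP/def2-SVP//B3LYP-D3(BJ)/def2-SVP in the gas phase. Set against the geometry's own level, going from B3LYP-D3(BJ)/def2-SVP to B3LYP/def2-SVP//B3LYP-D3(BJ)/def2-SVP, in electronic energy in the gas phase, raises the barrier, counted from the reactant at its lowest located minimum, by 4.0 kcal/mol. For the whole step this level has a reaction energy of -11.3 kcal/mol in electronic energy between the separate, relaxed molecules of the two sides at B3LYP/def2-SVP//B3LYP-D3(BJ)/def2-SVP in the gas phase.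

Next come the two levels built on the second functional, taken one basis set after the other. With the basis set of the geometry, the single points yield a 29.5 kcal/mol barrier in electronic energy above the reactant at its lowest located minimum at PBE0-D3(BJ)/def2-SVP//B3LYP-D3(BJ)/def2-SVP in the gas phase, and going from B3LYP-D3(BJ)/def2-SVP to PBE0-D3(BJ)/def2-SVP//B3LYP-D3(BJ)/def2-SVP, in electronic energy in the gas phase, raises the barrier, counted from the reactant at its lowest located minimum, by 3.4 kcal/mol. With the triple-zeta basis set the result is a 28.6 kcal/mol barrier in electronic energy above the reactant at its lowest located minimum at PBE0-D3(BJ)/def2-TZVP//B3LYP-D3(BJ)/def2-SVP in the gas phase, and going from B3LYP-D3(BJ)/def2-SVP to PBE0-D3(BJ)/def2-TZVP//B3LYP-D3(BJ)/def2-SVP, in electronic energy in the gas phase, raises the barrier, counted from the reactant at its lowest located minimum, by 2.5 kcal/mol.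

What do the two levels with the third functional say? One of them has a 32.1 kcal/mol barrier in electronic energy above the reactant at its lowest located minimum at M06-2X/6-311+G(d,p)//B3LYP-D3(BJ)/def2-SVP in the gas phase, and going from B3LYP-D3(BJ)/def2-SVP to M06-2X/6-311+G(d,p)//B3LYP-D3(BJ)/def2-SVP, in electronic energy in the gas phase, raises the barrier, counted from the reactant at its lowest located minimum, by 6.0 kcal/mol. Its value for the whole step is a reaction energy of -14.0 kcal/mol in electronic energy between the separate, relaxed molecules of the two sides at M06-2X/6-311+G(d,p)//B3LYP-D3(BJ)/def2-SVP in the gas phase. The other one has a 33.1 kcal/mol barrier in electronic energy above the reactant at its lowest located minimum at M06-2X/def2-TZVP//B3LYP-D3(BJ)/def2-SVP in the gas phase. Beside it stands a reaction energy of -12.0 kcal/mol in electronic energy between the separate, relaxed molecules of the two sides at M06-2X/def2-TZVP//B3LYP-D3(BJ)/def2-SVP in the gas phase. Against the geometry's own level, going from B3LYP-D3(BJ)/def2-SVP to M06-2X/def2-TZVP//B3LYP-D3(BJ)/def2-SVP, in electronic energy in the gas phase, raises the barrier, counted from the reactant at its lowest located minimum, by 7.0 kcal/mol.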